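Begin with the bonds that have to be made and broken in `COC(=O)[C:5]1=[C:7](c2ccccc2F)[CH2:4][N:9]=[N:3][CH2:8]1>>COC(=O)[C:5]([C:7](c1ccccc1F)=[CH2:4])=[CH2:8].[N:9]#[N:3]`, and keep their atom labels in view. The step drawn here, read from left to right, is a retro-Diels-Alder loss of dinitrogen from a 3,6-dihydropyridazine to a diene.

Now read the reactant by its labels. It is a six-membered ring of four carbons and two nitrogens: C5, C7, C4, N9, N3, C8, and back to C5. Where are the double bonds, you ask? There are two of them: one joins C5 to C7, and the other joins N3 to N9. C4 and C8 are the two ring methylene carbons, each with two hydrogens, and each is tied to one nitrogen: C4 to N9, C8 to N3. What sits on the other two ring carbons? C5 bears the methyl ester group, and C7 bears a phenyl ring with a fluorine on the carbon next to the point of attachment. Neither nitrogen bears anything beyond its ring bonds.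

Which bonds break? You can name two, C4-N9 and C8-N3, both in the same step. No new bond joins atoms that were apart as drawn: the other four changes are changes of order between atoms already joined. C4-C7 rises to a double bond. C5-C8 rises to a double bond. N3-N9 rises to a triple bond. C7-C5 drops to a single bond.

What do you hold at the end? Two molecules, and the ring is gone. One is dinitrogen, `[N:9]#[N:3]`, built from N3 and N9. The other is the open-chain diene `[CH2:8]=[C:5]([C:7](=[CH2:4])c1ccccc1F)C(=O)OC`, whose new feature is a pair of methylene ends, C4 and C8, with the ester group and the fluorinated phenyl ring on the two inner carbons, C5 and C7.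

Geometries from B3LYP-D3(BJ)/def2-SVP; on them electronic energies in the gas phase, barriers from the reactant at its lowest located minimum. From B3LYP/def2-SVP to B3LYP-D3(BJ)/def2-SVP this step's barrier goes from 11.6 kcal/mol to 12.0 kcal/mol: by +0.4 kcal/mol. The class's own record, 326 steps computed alike: a median move of -0.2 kcal/mol, eight of ten from -0.8 kcal/mol to +0.4 kcal/mol: this step lies at the upper edge of that span. A small median move, -0.2 kcal/mol: on a next step of this class computed alike allow for 0.6 kcal/mol around the barrier at B3LYP/def2-SVP with the median added: so near the sum came to the barrier at B3LYP-D3(BJ)/def2-SVP in eight of ten or more of these steps. This step's own sum, 11.4 kcal/mol, misses its barrier at B3LYP-D3(BJ)/def2-SVP by 0.6 kcal/mol: within the allowance.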